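Structures first. The reaction as drawn for the difluoromethyl member is `Br[c:3]1[cH:6][cH:1]o[cH:5]1.FC(F)[CH:4]=[O:7]>>FC(F)[C@@H:4]1[C@H:5]2O[C@H:1]([CH:6]=[C:3]2Br)[O:7]1`, and the one for the oxazol-2-yl member is `Br[c:3]1[cH:6][cH:1]o[cH:5]1.c1coc([CH:4]=[O:7])n1>>Br[C:3]1=[CH:6][C@H:1]2O[C@@H:5]1[C@@H:4](c1ncco1)[O:7]2`. In both, the furan `Br[c:3]1[cH:6][cH:1]o[cH:5]1` carries bromine on C3, and C3 is bonded to C5, one of the two ring carbons that react. C5 and C1 both sit next to the ring oxygen. The aldehyde brings C4 and O7. The one change, difluoromethyl against oxazol-2-yl, stands directly on C4, an atom that gains a bond. Two bonds form, C5-C4 and C1-O7, and the product is a bridged bicycle.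

The forecaster reasoned that the reaction would depend on how electron-poor C4 is. It reasoned that the difluoromethyl group would pull density through the bonds alone and that no conjugated system would need disturbing. The oxazol-2-yl group should also pull density, and it should conjugate with the carbonyl. The forecaster thought that this conjugation would stabilise the free aldehyde and that part of it would be lost once C4 pyramidalized. The forecaster judged that any gain from the ring at the transition state would be too slight to repay that loss. It expected the difluoromethyl member to have the lower barrier, and it guessed a size for the gap.

Energies are given in electronic energy at ωB97M-V/def2-TZVP//B3LYP-D3(BJ)/def2-SVP in the gas phase and a barrier is counted from the separated molecules, unless something else is named. The blind forecast that the difluoromethyl member would have the lower barrier holds: the barrier in electronic energy above the separated molecules at ωB97M-V/def2-TZVP//B3LYP-D3(BJ)/def2-SVP in the gas phase for the oxazol-2-yl member, 20.4 kcal/mol, is higher than that for the difluoromethyl member, 17.3 kcal/mol. On the size of the gap, the blind forecast of 2.0 kcal/mol for the gap by which the difluoromethyl member would lie below the other, both barriers taken in electronic energy above the separated molecules at ωB97M-V/def2-TZVP//B3LYP-D3(BJ)/def2-SVP in the gas phase, came out 1.1 kcal/mol too small, which counts as a hit. From one member to the other, in the calculation, the barrier in electronic energy above the separated molecules at ωB97M-V/def2-TZVP//B3LYP-D3(BJ)/def2-SVP in the gas phase of the oxazol-2-yl member lies 3.1 kcal/mol above that of the difluoromethyl member.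

Now each transition state. Charges are IAO charges and bond orders are Wiberg bond orders in the IAO basis, at B3LYP-D3(BJ)/def2-SVP. The group stands on C4. The bond to ask about next is C5-C4. The two members are about the same in the share of its change in bond order that C5-C4 has made, the charge on C5, the charge on C1 and the charge on C4, all at the transition state.

Then C1-O7, the bond that joins the aldehyde oxygen to the furan. The share of its change in bond order that C1-O7 has made at the transition state of the difluoromethyl member, 37%, is smaller than that at the transition state of the oxazol-2-yl member, 45%. At the transition state of the difluoromethyl member, C1-O7 is less advanced than C5-C4. O7 itself carries a charge of -0.48 e on O7 at the transition state of the difluoromethyl member, beside a charge of -0.46 e on O7 at the transition state of the oxazol-2-yl member. Along the path, the transition state is central in both members.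

The path ends at the bicycles `FC(F)[C@H]1O[C@H]2C=C(Br)[C@@H]1O2` and `BrC1=C[C@@H]2O[C@H](c3ncco3)[C@H]1O2`. The reaction energy in electronic energy between the separate, relaxed molecules of the two sides at ωB97M-V/def2-TZVP//B3LYP-D3(BJ)/def2-SVP in the gas phase for the difluoromethyl member, -6.0 kcal/mol, is lower than that for the oxazol-2-yl member, -1.1 kcal/mol. Beside these I keep a second pair of barriers: the barrier in electronic energy above the separated molecules at B3LYP-D3(BJ)/def2-SVP in the gas phase for the difluoromethyl member, 14.6 kcal/mol, is lower than that for the oxazol-2-yl member, 20.2 kcal/mol.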